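How high is the barrier of this step, and how far does the number differ from one level of theory to another?

Let us start with the ring. In `C=[C:2]=[N:6][CH2:5]C.O=[C:7]=[O:3]>>C=[C:2]([C:7](=O)[OH:3])/[N:6]=[CH:5]\C`, the reacting atoms form a ring of six at the saddle point: C2, N6, C5, H5, O3 and C7.

Compare the two sides of the arrow and you can see what has to happen inside that ring. H5 leaves C5 and ends up on O3, so C5-H5 breaks and O3-H5 forms. C7-C2 also forms, and this joins the carbon of the carbon dioxide to C2, the carbon between the methylene end and N6. That makes two bonds formed and one broken. Three bonds change order: C2-N6 drops to a single bond, C7-O3 drops to a single bond, and C5-N6 rises to a double bond. The product carries an acid group on C2, and N6 is doubly bonded to C5.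

The saddle point and the minima on both sides were optimised at B3LYP-D3(BJ)/def2-SVP, in gas phase. Every other level below is a single point on those geometries.

That leaves three questions. How high is the saddle point above the separated molecules at the level that located it? What do the other levels give for these structures? And by how much does each one differ from the geometry's own level?

One convention comes ahead of the energies: barriers are counted from the separated molecules; unless something else is named they are given in electronic energy, in the gas phase, at B3LYP-D3(BJ)/def2-SVP. The starting number is a barrier in electronic energy above the separated molecules at B3LYP-D3(BJ)/def2-SVP in the gas phase that comes to 52.0 kcal/mol. Next comes a barrier in electronic energy above the separated molecules at B3LYP/def2-SVP//B3LYP-D3(BJ)/def2-SVP in the gas phase that comes to 56.9 kcal/mol. The third calculation on these structures gives a barrier in electronic energy above the separated molecules at M06-2X/def2-TZVP//B3LYP-D3(BJ)/def2-SVP in the gas phase that comes to 61.8 kcal/mol. The fourth gives a barrier in electronic energy above the separated molecules at ωB97M-V/def2-TZVP//B3LYP-D3(BJ)/def2-SVP in the gas phase that comes to 61.6 kcal/mol.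

Now take the differences, in the same order. At B3LYP-D3(BJ)/def2-SVP, in electronic energy, the D3(BJ) dispersion term lowers the barrier, counted from the separated molecules, by 4.9 kcal/mol. Next, set against B3LYP-D3(BJ)/def2-SVP, M06-2X/def2-TZVP//B3LYP-D3(BJ)/def2-SVP raises the barrier, counted from the separated molecules, by 9.8 kcal/mol, both in electronic energy in the gas phase. Finally, set against B3LYP-D3(BJ)/def2-SVP, ωB97M-V/def2-TZVP//B3LYP-D3(BJ)/def2-SVP raises the barrier, counted from the separated molecules, by 9.6 kcal/mol, both in electronic energy in the gas phase.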